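`FC(F)(F)c1ccc([C:5]#[CH:1])cc1.C[B:7](C)[Cl:9]>>C[B:7](C)/[C:5](c1ccc(C(F)(F)F)cc1)=[CH:1]\[Cl:9]`

`FC(F)(F)[C:5]#[CH:1].C[B:7](C)[Cl:9]>>C[B:7](C)/[C:5](C(F)(F)F)=[CH:1]\[Cl:9]`

Read from left to right, both reactions drawn here are of one class: each is a haloboration of an alkyne, boron and the halogen adding to one side over four centres.

The single change between the two structures is the group on C5. The 4-(trifluoromethyl)phenyl member has a benzene ring bonded to C5 through one ring carbon, with a trifluoromethyl group on the ring carbon para to that position; the trifluoromethyl member has a trifluoromethyl group bonded to C5 directly. In each member the alkyne is terminal: C5 is triple-bonded to C1, and C1 carries one hydrogen atom. The partner is the same molecule in both reactions, chlorodimethylborane, in which B7 holds two methyl groups and Cl9. Two bonds form, C5-B7 and C1-Cl9, and one breaks, B7-Cl9. C5-C1 drops to a double bond. The varied group stands on C5, an atom that gains a bond to boron, and next to C1, the atom that gains the chlorine. Each product is an alkenylborane. In it, C5 carries the varied group and B7 with its two methyl groups, while C1 carries Cl9 and its hydrogen atom. B7 and Cl9 are cis across the double bond.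

Gaps of 1.0 kcal/mol or less are left uncalled; for either member a barrier is the height above the separated molecules; one set of geometries, from B3LYP-D3(BJ)/def2-SVP, serves both levels; the kind of energy and the medium stay the same throughout: electronic energy, in the gas phase. For the 4-(trifluoromethyl)phenyl member the barrier at M06-2X/def2-TZVP is 23.5 kcal/mol, for the trifluoromethyl member it is 21.1 kcal/mol; the gap is 2.4 kcal/mol, and the lower barrier is the trifluoromethyl member's. At ωB97M-V/def2-TZVP, the 4-(trifluoromethyl)phenyl member has a barrier of 21.4 kcal/mol and the trifluoromethyl member one of 19.7 kcal/mol; between the two lies a gap of 1.7 kcal/mol, the trifluoromethyl member being the lower. The change from M06-2X/def2-TZVP to ωB97M-V/def2-TZVP moves the 4-(trifluoromethyl)phenyl member's barrier by -2.1 kcal/mol and the trifluoromethyl member's by -1.4 kcal/mol; with its sign, as the trifluoromethyl member's barrier less the 4-(trifluoromethyl)phenyl member's, the gap reads -2.4 kcal/mol and then -1.7 kcal/mol: a move of 0.7 kcal/mol. Taking the counted pairs of the class together, 35 pairs of 39 reactions, 2.4 kcal/mol is the median size of a barrier's move and 0.4 kcal/mol that of a gap's; eight of ten gaps move by 0.6 kcal/mol or less; counted over the 29 pairs whose gap is called at M06-2X/def2-TZVP: the same order at ωB97M-V/def2-TZVP in 28, the other order in none, too close to call in 1; this pair is one of those counted. With a further pair of the class in view, the gap at ωB97M-V/def2-TZVP is usually found within 0.6 kcal/mol of the gap at M06-2X/def2-TZVP; a barrier by itself moves by 2.4 kcal/mol in the median, at least twice as far as a gap (0.4 kcal/mol); these numbers are on the change of level alone, not on how true either level is. Here the gap moves by 0.7 kcal/mol, which is beyond the allowance of 0.6 kcal/mol; and the order stands: the lower barrier is the trifluoromethyl member's at M06-2X/def2-TZVP and at ωB97M-V/def2-TZVP.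

How often such an estimate holds was counted on some computed cases of the class; for further cases it may hold less often.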